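`C[C:9]([CH3:3])=[CH:7][CH-:10][N+:1]#[C:5]CC#N`

How does the group on C5 change this hydrogen shift, and what changes along with its barrier?

Start with the one position that varies, the group on C5. Seven groups are tried there: cyanomethyl, cyano, ethyl, 2-methoxyphenyl, 1,3-dioxolan-2-yl, 4-cyanophenyl and 4-methylphenyl. The rest of the molecule stays the same from member to member, and that gives us one drawing to learn.

Take the cyanomethyl member, with its reacting atoms labelled: `C[C:9]([CH3:3])=[CH:7][CH-:10][N+:1]#[C:5]CC#N>>C[C:9](=[CH2:3])/[CH:7]=[CH:10]\[N:1]=[CH:5]\CC#N`. Without the labels, its reactant is `CC(C)=C[CH-][N+]#CCC#N` and its product is `C=C(C)/C=C\N=C\CC#N`.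

Walk along the reactant slowly. C5 carries the group and a triple bond to N1, and N1 bears the formal positive charge. N1 is joined to C10, which bears the formal negative charge. C10 is joined to C7, and C7 is joined by a double bond to C9. C9 bears two methyl groups, and the carbon of one of them is C3.

Now compare the two ends of the arrow. The hydrogen H3 moves from C3 to C5: H3-C5 forms and H3-C3 breaks. C3 has three hydrogens in the reactant and two in the product, while C5 has none in the reactant and one in the product. Around that move the chain is redrawn. C3-C9 rises to a double bond, C9-C7 drops to a single bond, and C7-C10 rises to a double bond. The triple bond on C5 is drawn as a double bond in the product, and the two formal charges are gone. The labels and these changes are the same in all seven drawings.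

Where does the variation sit relative to all this? Each group is bonded directly to C5, the atom that takes up H3, at the other end of the chain from C3. The group itself stays on C5 through the step.

As drawn, the seven groups fall into three sets, sorted by the atom bonded to C5. In one set that atom belongs to a benzene ring: 2-methoxyphenyl in `COc1ccccc1[C:5]#[N+:1][CH-:10][CH:7]=[C:9](C)[CH3:3]`, 4-cyanophenyl in `C[C:9]([CH3:3])=[CH:7][CH-:10][N+:1]#[C:5]c1ccc(C#N)cc1` and 4-methylphenyl in `C[C:9]([CH3:3])=[CH:7][CH-:10][N+:1]#[C:5]c1ccc(C)cc1`. The methoxy group stands on the ring carbon next to the one bonded to C5, and the cyano and methyl groups of the other two stand across the ring from it. In another set that atom is a carbon with four single bonds: ethyl in `CC[C:5]#[N+:1][CH-:10][CH:7]=[C:9](C)[CH3:3]`, cyanomethyl as drawn above, and 1,3-dioxolan-2-yl in `C[C:9]([CH3:3])=[CH:7][CH-:10][N+:1]#[C:5]C1OCCO1`. In the cyanomethyl group a cyano group stands one carbon away from C5, and in the 1,3-dioxolan-2-yl group the carbon bonded to C5 also bears two oxygen atoms. The cyano member stands alone, with the carbon of a cyano group bonded to C5 in `CC(C)=C[CH-][N+]#CC#N`.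

That leaves three open questions. How high is the climb for each group? How far has H3 travelled at the transition state? Which other quantity goes along with the barrier?

Take the climb. Unless something else is named, an energy here is an electronic energy at ωB97M-V/def2-TZVP on geometries from B3LYP-D3(BJ)/def2-SVP in the gas phase and a barrier is counted from the reactant at its lowest located minimum. In the calculation, the lowest barrier in electronic energy above the reactant at its lowest located minimum at ωB97M-V/def2-TZVP//B3LYP-D3(BJ)/def2-SVP in the gas phase in the series is 13.7 kcal/mol, for the 2-methoxyphenyl member. Likewise, the highest barrier in electronic energy above the reactant at its lowest located minimum at ωB97M-V/def2-TZVP//B3LYP-D3(BJ)/def2-SVP in the gas phase in the series is 18.5 kcal/mol, for the cyanomethyl member. The series spans a range of 4.8 kcal/mol between the lowest and the highest value of the barrier in electronic energy above the reactant at its lowest located minimum at ωB97M-V/def2-TZVP//B3LYP-D3(BJ)/def2-SVP in the gas phase in the series.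

What about the other groups? Of the benzene-ring set, take the two with a group across the ring: the barrier in electronic energy above the reactant at its lowest located minimum at ωB97M-V/def2-TZVP//B3LYP-D3(BJ)/def2-SVP in the gas phase for the 4-cyanophenyl member, 15.1 kcal/mol, and that for the 4-methylphenyl member, 15.3 kcal/mol, are about the same. Now a pair from the two other sets: the barrier in electronic energy above the reactant at its lowest located minimum at ωB97M-V/def2-TZVP//B3LYP-D3(BJ)/def2-SVP in the gas phase for the cyano member, 16.2 kcal/mol, and that for the ethyl member, 15.8 kcal/mol, are about the same. One group remains, and the calculation arrives at a barrier of 16.6 kcal/mol in electronic energy above the reactant at its lowest located minimum at ωB97M-V/def2-TZVP//B3LYP-D3(BJ)/def2-SVP in the gas phase for the 1,3-dioxolan-2-yl member.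

Next, the moving hydrogen. The charges are IAO charges and the bond orders are of Wiberg's kind, in the IAO basis, at B3LYP-D3(BJ)/def2-SVP. Where along the path does the saddle point stand? The transition state is central in all seven members. Look at the forming and the breaking bond in a few members, one at a time. H3-C5 has covered 41% of the way to its product bond order at the transition state of the 2-methoxyphenyl member, and H3-C3 has covered 42% of the way to its product bond order. H3-C5 has covered 42% of the way to its product bond order at the transition state of the cyanomethyl member, and H3-C3 has covered 43% of the way to its product bond order. H3-C5 has covered 45% of the way to its product bond order at the transition state of the 1,3-dioxolan-2-yl member, and H3-C3 has covered 46% of the way to its product bond order. At the transition state of the 1,3-dioxolan-2-yl member, H3-C3 and H3-C5 are about equally far along.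

What charge sits on the atom that carries the group? Take one group from each set. The optimised saddle points have C5 with a charge of -0.02 e at the transition state of the cyano member, C5 with a charge of 0.02 e at the transition state of the ethyl member and C5 with a charge of 0.01 e at the transition state of the 2-methoxyphenyl member.

One quantity remains, the energy of the whole step from reactant to product. Across the seven groups, in rising order of the reaction energy in electronic energy between the reactant and the product, each at its lowest located minimum at ωB97M-V/def2-TZVP//B3LYP-D3(BJ)/def2-SVP in the gas phase: the 2-methoxyphenyl member, -29.4 kcal/mol; the 4-cyanophenyl member, -28.0 kcal/mol, and the 4-methylphenyl member, -27.6 kcal/mol, and the ethyl member, -27.3 kcal/mol, about the same; the cyano member, -24.8 kcal/mol, and the cyanomethyl member, -24.1 kcal/mol, and the 1,3-dioxolan-2-yl member, -24.0 kcal/mol, about the same.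

Does the reaction energy go along with the barrier here?

Among the seven members, in every pair that differs in both, the lower barrier in electronic energy above the reactant at its lowest located minimum at ωB97M-V/def2-TZVP//B3LYP-D3(BJ)/def2-SVP in the gas phase goes with the lower reaction energy between the reactant and the product, each at its lowest located minimum; in two further pairs the barrier differs though the reaction energy does not.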